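Begin with what the forecaster could see: the drawn structures, the bonds that change, the level and the medium, and what was asked. No number of the calculation was in its view. The step as drawn runs `Br[c:4]1[cH:1][cH:5]o[cH:8]1.c1coc([CH:7]=[O:9])n1>>Br[C:4]1=[CH:1][C@H:5]2O[C@@H:8]1[O:9][C@@H:7]2c1ncco1`. The step drawn here, read from left to right, is a hetero-Diels-Alder reaction of a diene with a heterodienophile. Partner A is `Br[c:4]1[cH:1][cH:5]o[cH:8]1`, which bears C1, C4, C5 and C8, and partner B is `[O:9]=[CH:7]c1ncco1`, which bears C7 and O9.

Partner A is a five-membered ring holding one oxygen, with bromine on C4. C5 and C8 are the two ring carbons joined to that oxygen, C1 links C4 and C5, and C4 is joined to C8. Partner B has an aldehyde group, with C7 as its carbon and O9 as its oxygen, on a second five-membered ring. Across the arrow two bonds form, C5-C7 and C8-O9, and a new six-membered ring closes through C5, C1, C4, C8, O9 and C7. The ring oxygen of partner A stays in place as a bridge between C5 and C8. C1-C4 rises to a double bond, with the bromine still on C4. C5-C1 and C4-C8 each drop to a single bond, and C7-O9 drops to a single bond too.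

The forecaster reasoned that partner A would be a reluctant diene because the step would spend the stabilization of its ring. The forecaster judged that an aldehyde with no Lewis acid would be a weak partner. The forecaster inferred its figure for the barrier from those two points. C5-C7 was thought to form first because C7 would be the electrophilic end and C5 the nucleophilic end. The forecaster expected C8-O9 to trail and to stand longer at the transition state. The lone pairs on O9 would only be starting to reach C8. The forecaster concluded that the transition state would be late, given that advanced carbon-carbon bond and an unfavourable energy balance.

Now the calculation. Here the level is B3LYP-D3(BJ)/def2-TZVP//B3LYP-D3(BJ)/def2-SVP in the gas phase, energies are told in enthalpy and a barrier is measured from the separated molecules, save where something else is named. Between the separate molecules, the gap from the HOMO of partner B to the LUMO of partner A at B3LYP-D3(BJ)/def2-SVP, 7.4 eV, is larger than the gap from the HOMO of partner A to the LUMO of partner B at B3LYP-D3(BJ)/def2-SVP, 4.2 eV. For the climb itself the calculation gives a barrier that comes to 26.3 kcal/mol in enthalpy above the separated molecules at B3LYP-D3(BJ)/def2-TZVP//B3LYP-D3(BJ)/def2-SVP in the gas phase. The blind forecast of 29.0 kcal/mol for the barrier in enthalpy above the separated molecules at B3LYP-D3(BJ)/def2-TZVP//B3LYP-D3(BJ)/def2-SVP in the gas phase came out 2.7 kcal/mol too high. The overall step carries an 11.7 kcal/mol reaction energy in enthalpy between the separate, relaxed molecules of the two sides at B3LYP-D3(BJ)/def2-TZVP//B3LYP-D3(BJ)/def2-SVP in the gas phase.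

The saddle point on this route has a single imaginary frequency of 563i cm-1. The path runs in one stage. The carbon-carbon contact in that structure has C5-C7 measuring 1.93 Å at the transition state. The forecast of 2.02 Å for C5-C7 came out 0.09 Å too long, which counts as a hit. On the oxygen side the same structure has C8-O9 measuring 1.92 Å. The forecast of 2.32 Å for C8-O9 came out 0.40 Å too long. In the product the two new bonds come to C5-C7 measuring 1.58 Å at the product end of the path and C8-O9 measuring 1.44 Å.

Look next at the atoms in motion over the barrier. C5-C7 makes up 61% of the stretching of the two forming bonds in the imaginary mode, and C8-O9 makes up 39% of the stretching of the two forming bonds in the imaginary mode.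

That leaves the electrons. Charges are IAO charges and bond orders are Wiberg bond orders in the IAO basis, at B3LYP-D3(BJ)/def2-SVP. Among the atoms of the new bonds, C8 carries a charge of 0.00 e on C8 at the reactant end of the path and then a charge of 0.18 e on C8 at the transition state. O9 carries a charge of -0.37 e on O9 at the reactant end of the path and then a charge of -0.45 e on O9 at the transition state. C7 carries a charge of 0.24 e on C7 at the reactant end of the path and then a charge of 0.10 e on C7 at the transition state.

Around the ring of partner A the saddle point has C1-C4 with a bond order of 1.59, C5-C1 with a bond order of 1.20 and C4-C8 with a bond order of 1.18. The aldehyde bond there shows C7-O9 with a bond order of 1.32. The two bonds being made show C5-C7 with a bond order of 0.55 and C8-O9 with a bond order of 0.43. C5-C7 has covered 60% of the way to its product bond order, and C8-O9 has covered 47% of the way to its product bond order. On average the two forming bonds stand at 53% of their change in bond order. The blind forecast that the transition state would be late does not hold: the saddle point is central. For steps of this kind the more reliable ωB97M-V/def2-TZVP puts the reaction energy about 8 kcal/mol lower than B3LYP-D3(BJ)/def2-TZVP does, which would make it about +4 kcal/mol in enthalpy for this step.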